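The groups around the reacting atoms can be read straight from the drawing, `CC[N+:9](=[CH2:5])[O-:4].C[C:2](C1OCCO1)=[CH2:8]>>CC[N:9]1[CH2:5][C@:2](C)(C2OCCO2)[CH2:8][O:4]1`. N9 carries an ethyl group and a positive charge. It has a double bond to the methylene carbon C5 and a single bond to O4, which bears the negative charge. In the other molecule, C2 carries a methyl group and a dioxolane ring, and its double bond runs to the methylene end C8, which has no substituent. Partner A is `[CH2:5]=[N+:9]([O-:4])CC`, which bears O4, C5 and N9, and partner B is `[CH2:8]=[C:2](C)C1OCCO1`, which bears C2 and C8.

As drawn, from left to right, this step is a 1,3-dipolar cycloaddition of a nitrone to an alkene.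

Which bonds have to change? Two bonds form, C5-C2 and O4-C8. The C2-C8 double bond drops to a single bond, and so does the C5-N9 double bond. The product ring holds five atoms: N9, C5, C2, C8 and O4. C2 ends up with four carbon neighbours.

What would one expect of the saddle point from these structures alone? The forecaster reasoned that O4-C8 would run ahead of C5-C2 because it reaches the unsubstituted end C8. The forecaster judged that the two groups on C2 would keep C5-C2 long and O4-C8 short. The forecaster reasoned that building a quaternary centre at C2 would add to the barrier.

How long are the two new bonds at the saddle point? The optimised structure has 2.14 Å for C5-C2 and 2.09 Å for O4-C8 at the transition state. For the carbon-carbon distance, the forecast of 2.35 Å for C5-C2 was 0.21 Å too long. The forecast of 2.05 Å for O4-C8 was 0.04 Å too short, which counts as a hit.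

The bond orders are of Wiberg's kind, in the IAO basis and the charges are IAO charges, at B3LYP-D3(BJ)/def2-SVP. How far have the bonds come by this point? The bond order of C5-C2 at the transition state, 0.41, and that of O4-C8, 0.38, are about the same. C5-C2 stands at 42% of its change in bond order at the transition state, and O4-C8 stands at 39% of its change in bond order. The step has a synchronicity of 0.96 at the transition state. The blind forecast that O4-C8 would be further along than C5-C2 at the transition state stays open: the calculation does not settle it. Inside the two partners the calculation shows C5-N9 with a bond order of 1.35 at the transition state, C2-C8 with a bond order of 1.46 and N9-O4 with a bond order of 1.21.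

Where between the two ends does this point lie? The transition state is central, and the path runs in one stage.

Which partner hands electrons to the other? The calculation finds a net charge of 0.00 e on partner A at the transition state and a net charge of 0.00 e on partner B at the transition state. On the orbital side, the gap from the HOMO of partner A to the LUMO of partner B at B3LYP-D3(BJ)/def2-SVP, 6.4 eV, and the gap from the HOMO of partner B to the LUMO of partner A at B3LYP-D3(BJ)/def2-SVP, 6.3 eV, are about the same.

How high is the climb to this point? Unless something else is named, barriers are counted from the separated molecules and given in electronic energy, in the gas phase, at ωB97M-V/def2-TZVP//B3LYP-D3(BJ)/def2-SVP. The calculation gives a barrier of 14.3 kcal/mol at ωB97M-V/def2-TZVP//B3LYP-D3(BJ)/def2-SVP in the gas phase, in electronic energy, above the separated molecules. The blind forecast of 14.5 kcal/mol for the barrier in electronic energy above the separated molecules at ωB97M-V/def2-TZVP//B3LYP-D3(BJ)/def2-SVP in the gas phase was 0.2 kcal/mol too high, which counts as a hit.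

And where does the step end, once the ring is closed? It ends with a -34.5 kcal/mol reaction energy at ωB97M-V/def2-TZVP//B3LYP-D3(BJ)/def2-SVP in the gas phase, in electronic energy, between the separate, relaxed molecules of the two sides.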